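How high is the barrier of the step `Cc1ccc(/[CH:8]=[CH:5]/[CH2:9][Si:7](F)(F)F)cc1>>Cc1ccc([C@H:8]([CH:5]=[CH2:9])[Si:7](F)(F)F)cc1`, and what is its reaction energy, at each level of theory applied to its structures?

Si7-C8 has to form and Si7-C9 has to break. In the reactant the silicon atom, with its three fluorines, is bonded to the methylene carbon C9; C9 is joined to C5, and C5 is joined by a double bond to C8, which carries the benzene ring with its methyl group. In the product silicon is bonded to C8, and C5 and C9 form a terminal alkene. C9-C5 rises to a double bond, and C5-C8 drops to a single bond. C8 now holds four different groups: the ring, a hydrogen, the silicon atom and the alkene carbon C5. Silicon thus passes from one end of the three-carbon chain to the other. The step drawn here, read from left to right, is a 1,3-silyl shift of an allylsilane.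

The saddle point and the minima on both sides were optimised at B3LYP-D3(BJ)/def2-SVP in gas phase, and every other level named below is a single point on those structures. Two questions are open at once. How high does the saddle point stand above the reactant minimum, and what separates the two minima in energy? And what number does each further level give for each of these?

Energies are given in electronic energy at B3LYP-D3(BJ)/def2-SVP in the gas phase, unless something else is named, and a barrier is counted from the minimum at the reactant end of the path. For the saddle point of this step the calculation finds a barrier of 47.2 kcal/mol in electronic energy above the minimum at the reactant end of the path at B3LYP-D3(BJ)/def2-SVP in the gas phase. Beside it stands a 5.7 kcal/mol reaction energy in electronic energy between the minima at the two ends of the path at B3LYP-D3(BJ)/def2-SVP in the gas phase.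

Now the single points. What does the first of them give on these structures? It yields a barrier of 49.3 kcal/mol in electronic energy above the minimum at the reactant end of the path at B3LYP/def2-SVP//B3LYP-D3(BJ)/def2-SVP in the gas phase. For the two ends it has an 8.2 kcal/mol reaction energy in electronic energy between the minima at the two ends of the path at B3LYP/def2-SVP//B3LYP-D3(BJ)/def2-SVP in the gas phase. Going from B3LYP-D3(BJ)/def2-SVP to B3LYP/def2-SVP//B3LYP-D3(BJ)/def2-SVP, in electronic energy in the gas phase, raises the barrier, counted from the minimum at the reactant end of the path, by 2.1 kcal/mol.

What comes of the same structures in the second single point? The saddle point there carries a barrier of 43.6 kcal/mol in electronic energy above the minimum at the reactant end of the path at PBE0-D3(BJ)/def2-SVP//B3LYP-D3(BJ)/def2-SVP in the gas phase. The two minima come with a 6.2 kcal/mol reaction energy in electronic energy between the minima at the two ends of the path at PBE0-D3(BJ)/def2-SVP//B3LYP-D3(BJ)/def2-SVP in the gas phase. Going from B3LYP-D3(BJ)/def2-SVP to PBE0-D3(BJ)/def2-SVP//B3LYP-D3(BJ)/def2-SVP, in electronic energy in the gas phase, lowers the barrier, counted from the minimum at the reactant end of the path, by 3.6 kcal/mol.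

The third single point stands on the same structures too. It returns a barrier of 47.2 kcal/mol in electronic energy above the minimum at the reactant end of the path at ωB97X-D/def2-SVP//B3LYP-D3(BJ)/def2-SVP in the gas phase. The step then shows a 5.4 kcal/mol reaction energy in electronic energy between the minima at the two ends of the path at ωB97X-D/def2-SVP//B3LYP-D3(BJ)/def2-SVP in the gas phase. Going from B3LYP-D3(BJ)/def2-SVP to ωB97X-D/def2-SVP//B3LYP-D3(BJ)/def2-SVP, in electronic energy in the gas phase, moves the barrier, counted from the minimum at the reactant end of the path, by 0.0 kcal/mol, which counts as about the same.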